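Which way round does the sulfonyl diene add to the nitro alkyne, and how high is the barrier each way?

Good question. Let us start with the drawings and leave the energies for later. The diene is `CS(=O)(=O)[C:9]([CH:1]=[CH2:5])=[CH2:2]`. Its four-carbon chain runs C2, C9, C1, C5. The methylsulfonyl group sits on C9, an inner carbon of the chain, directly beside the end carbon C2. The other end carbon, C5, is bonded to C1, and C1 bears a hydrogen and no group. The partner is `O=[N+]([O-])[C:4]#[C:3]C(F)(F)F`. Its triple bond joins C4 and C3, with the nitro group on C4 and the trifluoromethyl group on C3. Each carbon of that triple bond carries a group, while the diene ends C2 and C5 carry only hydrogens.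

Each diene end has to bond to one carbon of the triple bond, and there are two ways to pair them. The para path is `CS(=O)(=O)[C:9]([CH:1]=[CH2:5])=[CH2:2].O=[N+]([O-])[C:4]#[C:3]C(F)(F)F>>CS(=O)(=O)[C:9]1=[CH:1][CH2:5][C:4]([N+](=O)[O-])=[C:3](C(F)(F)F)[CH2:2]1`. Here C5-C4 forms and C2-C3 forms. The meta path is `CS(=O)(=O)[C:9]([CH:1]=[CH2:5])=[CH2:2].O=[N+]([O-])[C:4]#[C:3]C(F)(F)F>>CS(=O)(=O)[C:9]1=[CH:1][CH2:5][C:3](C(F)(F)F)=[C:4]([N+](=O)[O-])[CH2:2]1`. Here C5-C3 forms and C2-C4 forms. Each product has a ring of six atoms. On either path, C1-C9 rises to a double bond, while C5-C1 and C9-C2 drop to a single bond. The triple bond between C3 and C4 ends up as a double bond.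

Which pairing should come first, judging from the structures alone? Blind to any number, the forecaster reasoned that the nitro group would polarize the triple bond and leave C3 as the most electrophilic site. It reasoned that the sulfonyl group on C9 would draw density mainly from C2 and leave C5 as the more nucleophilic end. Matching those two sites would join C5 to C3, the meta pairing. The forecaster thought that the meta pairing would also bring the trifluoromethyl group up to the bare end C5 and spare it the approach to C2 beside the sulfonyl-bearing carbon. The forecaster expected that the meta path would have the lower barrier.

For the energies from here on, unless the sentence names something else, read every energy as electronic energy at ωB97M-V/def2-TZVP on geometries from B3LYP-D3(BJ)/def2-SVP in the gas phase and every barrier as measured from the separated molecules.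

The blind forecast that the meta path would have the lower barrier does not hold: the barrier in electronic energy above the separated molecules at ωB97M-V/def2-TZVP//B3LYP-D3(BJ)/def2-SVP in the gas phase on the meta path, 7.6 kcal/mol, and that on the para path, 7.9 kcal/mol, are about the same.

Stated as a single gap, the barrier in electronic energy above the separated molecules at ωB97M-V/def2-TZVP//B3LYP-D3(BJ)/def2-SVP in the gas phase of the para path and that of the meta path lie 0.3 kcal/mol apart, which counts as about the same.

The meta path and the para path lie too close to name a winner.

Now let us walk up to the two transition states, where the reacting atoms form a ring of six atoms on each path. Charges are IAO charges and bond orders are Wiberg bond orders in the IAO basis, at B3LYP-D3(BJ)/def2-SVP.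

The transition state is early in both paths.

Next come the two forming bonds within each ring: at the para transition state, C2-C3 and C5-C4 are about equally far along, and at the meta transition state, C5-C3 and C2-C4 are about equally far along.

Setting the diene side and the overall bond change of the two paths next to each other, the two paths are about the same in the mean share of their change in bond order that the two forming bonds have made, the charge on C5, the charge on C2 and the synchronicity, all at the transition state.

The two carbons of the former triple bond remain to be looked at, and the calculation assigns a charge of 0.02 e on C4 at the para transition state beside a charge of -0.09 e on C3. The other orientation has a charge of -0.08 e on C3 at the meta transition state beside a charge of 0.01 e on C4.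

Beyond the transition states, each path ends at its own ring. The para path gives `CS(=O)(=O)[C:9]1=[CH:1][CH2:5][C:4]([N+](=O)[O-])=[C:3](C(F)(F)F)[CH2:2]1`, with the nitro-bearing C4 bonded to C5. The meta path gives `CS(=O)(=O)[C:9]1=[CH:1][CH2:5][C:3](C(F)(F)F)=[C:4]([N+](=O)[O-])[CH2:2]1`, with the nitro-bearing C4 bonded to C2. Comparing the two ends, the reaction energy in electronic energy between the separate, relaxed molecules of the two sides at ωB97M-V/def2-TZVP//B3LYP-D3(BJ)/def2-SVP in the gas phase on the meta path, -87.7 kcal/mol, and that on the para path, -87.6 kcal/mol, are about the same.

One last pair of barriers remains, and the barrier in electronic energy above the separated molecules at B3LYP-D3(BJ)/def2-SVP in the gas phase on the meta path, 1.7 kcal/mol, and that on the para path, 2.3 kcal/mol, are about the same.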